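Notes to self on the guanidine plus butene step. What the forecaster could see: the two drawn structures, the product, which bonds change, and what was being asked. What it could not see: any energy, any length, any bond order out of the calculation.

The structures. Partner A is `N=[C:9](N)[NH2:4]`, which bears N4 and C9, and partner B is `C/[CH:5]=[CH:7]/C`, which bears C5 and C7. The whole step is `N=[C:9](N)[NH2:4].C/[CH:5]=[CH:7]/C>>[H]/N=[C:9](/N)[CH:5](C)[CH:7](C)[NH2:4]`. In the product, C9 is attached to C5, and the amino nitrogen N4 now sits on C7. So C5-C9 forms, C7-N4 forms, and C9-N4 breaks. The reacting atoms C5, C7, N4 and C9 form a ring of four atoms at the transition state. Each alkene carbon carries one methyl group and one hydrogen.

Now the reasoning from the structures alone. The forecaster reasoned that no intermediate is involved, so that one cyclic transition state would have to carry all the bond changes. It reasoned that N4 is tied into the delocalised system around C9, so that pulling it away should cost a lot before the new bonds could pay anything back. The forecaster thought the alkene offers no polarisation that would invite the nitrogen. It reasoned that a four-membered cyclic array of this kind should get no help from orbital phase matching, so that the saddle point would be reached by stretching. The forecaster judged the step to be roughly balanced in energy or somewhat costly, so that no thermodynamic pull would be expected. All this was expected to push the barrier very high. For the geometry, the forecaster pictured both bonds to N4 as stretched to the same length, beyond an ordinary single bond but still short of a complete break. The forecaster concluded that breaking and making would be balanced, so that the transition state should be central.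

On to the calculation, geometry before energy. The bond being given up comes out as C9-N4 measuring 1.39 Å at the reactant end of the path and then C9-N4 measuring 1.54 Å at the transition state. On that stretch, the forecast of 2.00 Å for C9-N4 is 0.46 Å longer than the calculated value. The new bond to nitrogen is next: the optimised saddle point has C7-N4 measuring 1.80 Å, on its way to C7-N4 measuring 1.46 Å at the product end of the path. The blind forecast of 2.00 Å for C7-N4 at the transition state is 0.20 Å longer than the calculated value. Side by side, C9-N4 at the transition state, 1.54 Å, is shorter than C7-N4, 1.80 Å. The carbon-carbon contact is C5-C9 measuring 2.11 Å at the transition state.

How far have the bonds come? A convention to note down: by bond order is meant the Wiberg bond order in the IAO basis, by charge the IAO charge, at B3LYP-D3(BJ)/def2-SVP. Bond by bond, C5-C9 has covered 38% of the way to its product bond order at the transition state, C7-N4 has covered 57% of the way to its product bond order and C9-N4 has covered 25% of the way to its product bond order. For the two bonds at nitrogen, C7-N4 is further along than C9-N4 at the transition state. Making thus runs ahead of breaking, whereas the forecaster had expected the two to be balanced. The alkene bond stands as C7-C5 with a bond order of 1.22 at the transition state. Along the path the bonds change in one stage. Averaged out, on average the three forming and breaking bonds stand at 40% of their change in bond order at the transition state. Where the saddle point sits on the path: the blind forecast that the transition state would be central holds: the saddle point is central.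

Charge flow between the two molecules, for completeness: partner A has given up 0.07 e of charge at the transition state.

Finally the energy. Convention: barriers are counted from the separated molecules; unless something else is named they are given in electronic energy, in the gas phase, at ωB97M-V/def2-TZVP//B3LYP-D3(BJ)/def2-SVP. Splitting the climb into its parts, the 27.4 kcal/mol of electronic energy to distort partner A, the 18.6 kcal/mol of electronic energy to distort partner B and the electronic interaction energy of 13.9 kcal/mol between them add up to the barrier of 59.9 kcal/mol in electronic energy above the separated molecules at B3LYP-D3(BJ)/def2-SVP in the gas phase. Between the two molecules, the electronic distortion energy of partner A at B3LYP-D3(BJ)/def2-SVP in the gas phase, 27.4 kcal/mol, is larger than that of partner B, 18.6 kcal/mol. A second functional on the same structures yields a 65.6 kcal/mol barrier in electronic energy above the separated molecules at M06-2X/def2-TZVP//B3LYP-D3(BJ)/def2-SVP in the gas phase. The reference value for these notes is a 64.8 kcal/mol barrier in electronic energy above the separated molecules at ωB97M-V/def2-TZVP//B3LYP-D3(BJ)/def2-SVP in the gas phase. The blind forecast of 62.0 kcal/mol for the barrier in electronic energy above the separated molecules at ωB97M-V/def2-TZVP//B3LYP-D3(BJ)/def2-SVP in the gas phase lies 2.8 kcal/mol under the calculated value.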